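`C[C:1](C)=[CH:5]F.Clc1ccc([C:7](=[O:4])[O:9][OH:10])cc1>>C[C:1]1(C)[C@H:5](F)[O:10]1.Clc1ccc([C:7]([OH:4])=[O:9])cc1`

`C[C:1](C)=[CH:5]F.Fc1cc(F)cc([C:7](=[O:4])[O:9][OH:10])c1>>C[C:1]1(C)[C@H:5](F)[O:10]1.Fc1cc(F)cc([C:7]([OH:4])=[O:9])c1`

Read from left to right, both reactions drawn here are of one class: each is an epoxidation of an alkene by a peracid (the Prilezhaev reaction).

The 4-chlorophenyl member and the 3,5-difluorophenyl member start from one and the same alkene. Its double bond joins C1, which carries two methyl groups, to C5, which carries one fluorine and one hydrogen. The partner in each member is an aromatic peracid: the carbonyl carbon C7 bears the doubly bonded O4 and the singly bonded O9, and O9 leads through O10 to the hydrogen H10.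

The bond changes as drawn are common to both members. O10 bonds to each alkene carbon, so C1-O10 and C5-O10 form, while O10-O9 and O10-H10 break. H10 ends on O4, where H10-O4 forms. C1-C5 drops to a single bond. C7-O4 drops to a single bond, and O9-C7 rises to a double bond.

The members differ in the aryl group on C7. The 4-chlorophenyl member has one chlorine on the ring carbon para to the attachment point; the 3,5-difluorophenyl member has one fluorine on each of the two meta carbons. The ring is bonded directly to C7, which keeps the same three neighbours as drawn and stands next to O4 and O9. The halogens sit further off, on the ring.

Each member gives the same epoxide, a three-membered ring of C1, C5 and O10 with two methyl groups on C1 and a fluorine on C5. The second product is the carboxylic acid bearing that member's aryl group, with O9 as its carbonyl oxygen and the former H10 on O4.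

The kind of energy and the level stay the same throughout: electronic energy, at B3LYP-D3(BJ)/def2-SVP; the energies in both media rest on the geometries optimised in the gas phase; at 1.0 kcal/mol or less a gap counts as too close to call; both members' barriers are counted from the separated molecules.

In the gas phase the calculation gives 9.4 kcal/mol for the 4-chlorophenyl member and 8.2 kcal/mol for the 3,5-difluorophenyl member; between the two lies a gap of 1.2 kcal/mol, the 3,5-difluorophenyl member being the lower.

The barriers in a conductor-like polarizable continuum model of toluene are 8.2 kcal/mol for the 4-chlorophenyl member and 7.2 kcal/mol for the 3,5-difluorophenyl member; at 1.0 kcal/mol apart the two are too close to call.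

Between the gas phase and the conductor-like model of toluene the two barriers move by -1.2 kcal/mol (the 4-chlorophenyl member) and -1.0 kcal/mol (the 3,5-difluorophenyl member); the gap, the 3,5-difluorophenyl member's barrier less the 4-chlorophenyl member's, goes from -1.2 kcal/mol to -1.0 kcal/mol: a move of 0.2 kcal/mol.

Over 549 counted pairs, made of 402 reactions of this class, the same change of medium moves a barrier by 0.8 kcal/mol in the median and a pair's gap by 0.3 kcal/mol, sizes without sign; eight of ten gaps move by 0.7 kcal/mol or less; counted over the 388 pairs whose gap is called in the gas phase: the same order in the conductor-like model of toluene in 357, the other order in none, too close to call in 31; this pair is among those counted.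

If a further pair of this class is in question, take the gap in the gas phase as the estimate of the gap in the conductor-like model of toluene, usually to within 0.7 kcal/mol; the barriers themselves move at least twice as far: 0.8 kcal/mol in the median against 0.3 kcal/mol; what is counted is how the change of medium carries through a pair, not the error of the continuum model.

Here the gap moves by 0.2 kcal/mol and so lies within the 0.7 kcal/mol that eight of ten keep; the 3,5-difluorophenyl member has the lower barrier in the gas phase; in the conductor-like model of toluene the two are too close to call.

How often such an estimate holds was counted on some computed cases of the class; for further cases it may hold less often.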